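Start with the groups on and around the reacting atoms, as drawn: `CCO[C:2]1=[CH:4][CH:7]=[CH:5][S:9][C:1]1(C)C>>CCO[C:2](/[CH:4]=[CH:7]\[CH:5]=[S:9])=[C:1](C)C`.

As drawn, from left to right, this step is a six-electron ring opening of a 2H-thiopyran, in which the bond from sulfur to the saturated ring carbon breaks, to an open-chain thiocarbonyl compound with a cis middle double bond.

What sits on C1? Two methyl groups, and that carbon bears no hydrogen. What sits next to it on C2? An ethoxy group, joined through its oxygen. C5, the other carbon bonded to sulfur, bears one hydrogen, and C4 and C7 carry one hydrogen each.

The molecule on the left is a ring of six atoms, five carbons and one sulfur. Inside it you find two double bonds, C2-C4 and C7-C5, with the single bond C4-C7 between them, and S9 stands between C5 and C1, with a single bond to each.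

What is gone on the right? S9-C1 breaks, and S9 keeps one partner, C5. Is any new pair of atoms joined? No: each new bond on the right is a double bond between atoms that were already neighbours. S9-C5 rises to a double bond, the thiocarbonyl end of the chain. C4-C7 rises to a double bond in the middle of the chain. C1-C2 rises to a double bond at the other end. C2-C4 drops to a single bond, and C7-C5 drops to a single bond.

The two levels differ in how the energy is computed, not in the structures: the geometries are those of B3LYP-D3(BJ)/def2-SVP; all energies are electronic energies in the gas phase; a reaction energy is the difference between the reactant and the product, each at its lowest located minimum.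

At M06-2X/def2-TZVP this step's reaction energy is 21.5 kcal/mol; at ωB97M-V/def2-TZVP it is 23.4 kcal/mol; that is a shift of +1.9 kcal/mol.

In this class, with 290 steps counted, shifts run from +0.8 kcal/mol to +1.7 kcal/mol in eight cases of ten, with a median of +1.4 kcal/mol; this step, one of those counted, lies over that span.

As to a further step of the class, the reaction energy at ωB97M-V/def2-TZVP is estimated as the one at M06-2X/def2-TZVP plus 1.4 kcal/mol, give or take 0.6 kcal/mol (how far that span reaches from its median); the margin tells how well the one level can stand in for the other in this class, not how accurate either is.

Worked on this step, 21.5 kcal/mol plus 1.4 kcal/mol makes 22.9 kcal/mol; at ωB97M-V/def2-TZVP the calculation gives 23.4 kcal/mol, a gap of 0.5 kcal/mol, inside the margin; since the margin is the span's longer side, a step beyond the end nearer the median can still lie inside it.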